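A: Here is the step: `COC(=O)[C:3](=[CH2:7])[CH2:6][O:2][C:8]#[N:4]>>COC(=O)[C:3]([CH2:7][N:4]=[C:8]=[O:2])=[CH2:6]`. Start on the left. C3 carries the ester group and stands between two methylene carbons, C6 and C7. C3 and C7 share the double bond, while C6 is joined to C3 by a single bond and bears O2. O2 in turn carries the cyano group, whose carbon is C8 and whose nitrogen is N4.

B: And on the right?

A: The ester group still stands on C3, but now C6 is the methylene end of the double bond, and C7 carries N4. N4, C8 and O2 make up an isocyanate group, attached by N4.

B: So which bonds must change?

A: N4-C7 forms and O2-C6 breaks. C3-C7 drops to a single bond, C6-C3 rises to a double bond, and C8-O2 rises to a double bond. N4-C8 is drawn triple on the left and double on the right. The chain from N4 through C8, O2, C6 and C3 to C7 counts six atoms, and at the transition state they form a ring.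

A: The step drawn here, read from left to right, is a [3,3]-sigmatropic rearrangement of an allylic cyanate or thiocyanate to an isocyanate or isothiocyanate.

B: Then let us follow it from the reactant end. Agree on the terms for me.

A: The level is B3LYP-D3(BJ)/def2-SVP in the gas phase and the energies are given in electronic energy, unless something else is named; a barrier is counted from the minimum at the reactant end of the path. By bond order is meant the Wiberg bond order in the IAO basis, by charge the IAO charge.

B: Take N4-C7 and O2-C6 on the way up.

A: At 26% of the stretch of the path in which the bonds change the electronic energy at B3LYP-D3(BJ)/def2-SVP in the gas phase is 14.6 kcal/mol above the minimum at the reactant end of the path, with N4-C7 at 2.42 Å (bond order 0.15), O2-C6 at 1.86 Å (0.50).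

B: Where does the transition state lie?

A: The transition state lies at 34% of the stretch of the path in which the bonds change.

B: How high is the barrier?

A: The calculation gives a barrier of 15.3 kcal/mol in electronic energy above the minimum at the reactant end of the path at B3LYP-D3(BJ)/def2-SVP in the gas phase. Beside it stands a barrier of 18.7 kcal/mol in electronic energy above the minimum at the reactant end of the path at ωB97M-V/def2-TZVP//B3LYP-D3(BJ)/def2-SVP in the gas phase.

B: How far have the bond changes come at the transition state?

A: Judged by how far the bond changes have come at the transition state, 38% on average (under 40% early, over 60% late), the transition state is early; the per cent of the stretch says where it lies on the way, which is another measure.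

B: Which of N4-C7 and O2-C6 has come further at that point?

A: O2-C6 is further along than N4-C7 at the transition state.

B: Over the whole path, do these two bonds change together or one after the other?

A: Along the path O2-C6 changes before N4-C7. In numbers, O2-C6 reaches half of its change at 31% of the stretch of the path in which the bonds change, and N4-C7 reaches half of its change at 58% of that stretch.

B: Look at N4-C7 and O2-C6 once more, on the product side of the transition state.

A: At 97% of the stretch of the path in which the bonds change the electronic energy at B3LYP-D3(BJ)/def2-SVP in the gas phase is 14.9 kcal/mol below the minimum at the reactant end of the path, with N4-C7 at 1.52 Å (bond order 0.89), O2-C6 at 2.65 Å (0.02). The point at 97% of that stretch is not the path's end: its energy stands 17.1 kcal/mol above the minimum at the product end of the path. The step comes with a reaction energy of -32.0 kcal/mol in electronic energy between the minima at the two ends of the path at B3LYP-D3(BJ)/def2-SVP in the gas phase.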